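Notes to self, the step as drawn: `C[C@@:3]1([CH:4]=O)[CH:1]=[CH:5][CH:6]=[C:9]1c1ccccc1>>C[C:3]1=[C:9](c2ccccc2)[CH:6]=[CH:5][C@H:1]1[CH:4]=O`.

The forecaster thought the formyl group would be an unusually good migrating group here. Before going on with that, let me read the drawing. The ring has five atoms, in the order C3, C1, C5, C6, C9. On the left, C3 is the saturated ring carbon and carries the methyl group and the aldehyde carbon C4, while C9 carries the phenyl group. The double bonds sit at C1-C5 and C6-C9. On the right, C1 is the saturated ring carbon, with its hydrogen and with C4 now attached. The methyl group stays on C3 and the phenyl group stays on C9. C4-C1 forms and C4-C3 breaks. In the ring, C3-C9 and C5-C6 each rise to a double bond, while C1-C5 and C6-C9 each drop to a single bond. The carbonyl oxygen and the hydrogen on C4 go along with C4 as drawn. As drawn, from left to right, this step is a [1,5]-sigmatropic shift of an acyl group around a cyclopentadiene ring.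

Back to the forecaster's line of thought. The forecaster pictured C4 partly bound to both C1 and C3 at the transition state. It reasoned that the carbonyl pi system could accept electron density from the ring diene. The forecaster concluded that this should stabilise the bridged structure in a way that a plain alkyl group or a hydrogen could not. It also thought the methyl group on C3 would help loosen C4-C3 by making that carbon willing to become trigonal. A barrier well below that of an alkyl shift was expected from all this.

The product side was argued separately. The forecaster reasoned that the phenyl group on C9 would end up conjugated with a developed diene. It also reasoned that the new C3-C9 double bond would be tetrasubstituted. The forecaster concluded that the product should be the more stable end and the step exothermic. An exothermic shift with a stabilised bridge was expected to have an early transition state. C4-C3 was expected to be only moderately stretched there, and the forming C4-C1 distance should still be fairly long, slightly longer than C4-C3.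

Now the numbers, starting with the energies. Unless something else is named, an energy here is a free energy (low modes after Grimme, 1 M) at ωB97M-V/def2-TZVP on geometries from B3LYP-D3(BJ)/def2-SVP in the gas phase and a barrier is counted from the minimum at the reactant end of the path. For this step the calculation gives a 14.7 kcal/mol barrier in free energy (low modes after Grimme, 1 M) above the minimum at the reactant end of the path at ωB97M-V/def2-TZVP//B3LYP-D3(BJ)/def2-SVP in the gas phase. The blind forecast of 21.0 kcal/mol for the barrier in free energy (low modes after Grimme, 1 M) above the minimum at the reactant end of the path at ωB97M-V/def2-TZVP//B3LYP-D3(BJ)/def2-SVP in the gas phase proved 6.3 kcal/mol too high. The two ends of the path are separated by a -0.4 kcal/mol reaction energy in free energy (low modes after Grimme, 1 M) between the minima at the two ends of the path at ωB97M-V/def2-TZVP//B3LYP-D3(BJ)/def2-SVP in the gas phase. As for its shape, the path has a single stage.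

Next, the geometry, beginning with the bond that breaks. The optimised structures have C4-C3 measuring 1.54 Å at the reactant end of the path and C4-C3 measuring 1.85 Å at the transition state. The forecast of 2.02 Å for C4-C3 proved 0.17 Å too long. Now the new bond, where the computed path shows C4-C1 measuring 1.53 Å at the product end of the path and C4-C1 measuring 1.84 Å at the transition state. The forecast of 2.18 Å for C4-C1 proved 0.34 Å too long. Side by side, C4-C1 at the transition state, 1.84 Å, and C4-C3, 1.85 Å, are about the same.

How far has everything come at the saddle point? Bond orders are Wiberg bond orders in the IAO basis and charges are IAO charges, at B3LYP-D3(BJ)/def2-SVP. For the two bonds at C4, the calculation has a C4-C1 bond order of 0.48 at the transition state and a C4-C3 bond order of 0.45. In the ring, the same structure has a C3-C9 bond order of 1.24 and a C5-C6 bond order of 1.46. Beside these stand a C1-C5 bond order of 1.30 and a C6-C9 bond order of 1.37. Then the progress of the two bonds at C4: C4-C1 has made 49% of its change in bond order, and C4-C3 has made 52% of its change in bond order. Along the path C4-C3 and C4-C1 change together. At the transition state, C4-C3 and C4-C1 are about equally far along. On average the two forming and breaking bonds stand at 51% of their change in bond order at the transition state. The blind forecast that the transition state would be early does not hold: the transition state is central.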